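In `C/[N:2]=[CH:4]/C.C[C:8](=O)[OH:6]>>C[N:2]([C:8](C)=O)[CH:4](C)[OH:6]`, the new bonds N2-C8 and C4-O6 have to be made and the bond C8-O6 has to be broken. The class of this step gathers steps that start from two molecules, drawn from a public data set and recomputed at one level, in each of which, as here, a carbon-nitrogen bond forms, a carbon-oxygen bond forms, a carbon-oxygen bond breaks and a carbon-nitrogen double bond becomes a single bond. The sorting looks at the changing bonds and at which of them share an atom, at nothing beyond in the molecules; the members hold up to 10 non-hydrogen atoms. One partner is an imine: N2 bears a methyl group and is doubly bonded to C4, which bears a methyl group and a hydrogen. The other partner is acetic acid, in which C8 bears a methyl group, a doubly bonded oxygen and the hydroxyl oxygen O6, and O6 bears a hydrogen. Both molecules are neutral as drawn, and each holds four non-hydrogen atoms. Each also supplies two directly bonded reacting atoms: N2 and C4 from the imine, C8 and O6 from the acid. The two molecules are joined at two places, N2 to C8 and C4 to O6. At the saddle point, the reacting atoms N2, C4, O6 and C8 form a ring of four atoms. In the same step, C4-N2 drops to a single bond. In the product, N2 is an amide nitrogen bearing a methyl group, the acetyl group built on C8, and C4. C4 bears the hydroxyl group of O6, a methyl group and a hydrogen. One level throughout, B3LYP-D3(BJ)/def2-SVP, geometries and harmonic frequencies included; 298.15 K, ideal gases at 1 atm each; in this class two molecules meet at the saddle point; each barrier is taken from the separated molecules. To reach a free energy of activation the electronic barrier is corrected for zero-point energy, for thermal enthalpy and, through minus the temperature times its change, for entropy. In free energy the barrier of this step reads 62.5 kcal/mol, in electronic energy 48.4 kcal/mol: they differ by the correction, +14.1 kcal/mol. By itself the entropy term is +14.1 kcal/mol: two molecules that moved freely are one unit at the saddle point, and that motion is now vibration. In the 65 steps counted for this class the median correction is +12.3 kcal/mol, four in five from +10.7 kcal/mol to +14.0 kcal/mol; this step's correction lies over that range. For a further step of the class: its electronic barrier plus 12.3 kcal/mol, margin 1.7 kcal/mol: enough in at least four of five counted steps. Here: 60.7 kcal/mol by the sum, 62.5 kcal/mol by the calculation: 1.8 kcal/mol apart, outside the margin.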